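`C[C:2](C)=[N+:5]=[N-:4].CCS(=O)(=O)[C:7]#[N:3]`

Two methyl groups sit on C2 of the diazo compound `C[C:2](C)=[N+:5]=[N-:4]`, where C2 is doubly bonded to the central nitrogen N5, and N4 is the terminal nitrogen. An ethylsulfonyl group sits on C7 of ethanesulfonyl cyanide `CCS(=O)(=O)[C:7]#[N:3]`, attached through its sulfur atom, and N3 is the nitrogen at the other end of the triple bond. The product as drawn is `CCS(=O)(=O)[C:7]1=[N:3][N:4]=[N:5][C:2]1(C)C`. The step drawn here, read from left to right, is a 1,3-dipolar cycloaddition of a diazo compound to a cyano group. The product is a five-membered ring made up of C2, C7, N3, N4 and N5. Two bonds form: C2-C7 joins the substituted carbon of the diazo compound to the cyano carbon, and N4-N3 joins the terminal nitrogen of the diazo compound to the cyano nitrogen. C2-N5 drops to a single bond. C7-N3, a triple bond in the cyanide, is a double bond in the product. The diazo compound is drawn with a positive formal charge on N5 and a negative one on N4, and the product is drawn with no formal charges. In the ring, N3, N4 and N5 form an unbroken chain of three nitrogen atoms, and its two ends are attached to C7 and C2. The ethylsulfonyl group and the two methyl groups stand on adjacent ring carbons, C7 and C2.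

The comparison is of electronic energies in the gas phase; both levels are run on one set of geometries, from B3LYP-D3(BJ)/def2-SVP; a reaction energy is the difference between the separate, relaxed molecules of the two sides. For this step the calculation gives a reaction energy of -20.0 kcal/mol at B3LYP/def2-SVP and of -28.9 kcal/mol at B3LYP-D3(BJ)/def2-SVP, a shift of -8.9 kcal/mol. Over 64 counted steps of this class, the shift has its median at -6.6 kcal/mol; -8.6 kcal/mol to -5.0 kcal/mol holds eight of ten; this step is not among those counted; it lies under that span. With a further step of this class in hand, the reaction energy at B3LYP-D3(BJ)/def2-SVP is estimated as the one at B3LYP/def2-SVP less 6.6 kcal/mol, with a margin of 2.0 kcal/mol, as far as that span reaches from the median; it is the shift's spread that the margin measures: how near either level comes to the true value is another matter. On this step: -20.0 kcal/mol less 6.6 kcal/mol gives -26.6 kcal/mol; the calculation at B3LYP-D3(BJ)/def2-SVP has -28.9 kcal/mol; the two values lie 2.3 kcal/mol apart, outside the margin; without the median shift the two values lie 8.9 kcal/mol apart.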